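Let us begin with what the forecaster could see: the structures on the board, the bonds that change, the level and the medium, and no number of the calculation. Here is the step: `CO[Si](OC)(OC)[C:7]([S:2][CH2:9][CH:5]=[CH2:1])=[CH2:3]>>CO[Si](OC)(OC)[C:7](=[S:2])[CH2:3][CH2:1][CH:5]=[CH2:9]`.

The step drawn here, read from left to right, is a Claisen-type [3,3]-sigmatropic rearrangement of an allyl vinyl or allyl aryl ether, sulfide or amine.

Look at the left side. C7 carries the silyl group with its three methoxy arms, a double bond to C3 and a single bond to S2. S2 holds the allyl arm through C9, and that arm runs on to C5 and the terminal alkene carbon C1. We can trace a chain of six atoms along the drawing: C3, C7, S2, C9, C5, C1. Going across the arrow, C3-C1 forms and S2-C9 breaks. C7-S2 rises to a double bond, and C9-C5 rises to a double bond. C3-C7 drops to a single bond, and C5-C1 drops to a single bond.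

What could one say from this alone? The forecaster judged that the silyl group would neither strongly speed nor hinder the shift. It reasoned that sulfur would matter more. The forecaster argued that the soft sulfur-carbon bond would stretch more easily than a carbon-oxygen bond, and that this would lower the cost of breaking it. It reasoned that the thiocarbonyl of the product would have a weak pi bond, and that the shift would therefore release only a modest amount of energy. The forecaster inferred its barrier from these two arguments. The forecaster expected a loosely bound transition state, with the forming bond long and the breaking bond stretched well beyond its normal length. It concluded that the transition state would be central, with the bond orders of both changing bonds close to each other.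

Now we turn to the calculation, and we fix our terms: unless something else is named, barriers are counted from the reactant at its lowest located minimum and given in free energy (harmonic, 1 M), in the gas phase, at ωB97M-V/def2-TZVP//B3LYP-D3(BJ)/def2-SVP. How high is the climb? The calculation gives a barrier of 24.2 kcal/mol at ωB97M-V/def2-TZVP//B3LYP-D3(BJ)/def2-SVP in the gas phase, in free energy (harmonic, 1 M), above the reactant at its lowest located minimum.

The blind forecast of 27.5 kcal/mol for the barrier in free energy (harmonic, 1 M) above the reactant at its lowest located minimum at ωB97M-V/def2-TZVP//B3LYP-D3(BJ)/def2-SVP in the gas phase turned out 3.3 kcal/mol too high.

For the step from end to end there is a reaction energy of -1.1 kcal/mol at ωB97M-V/def2-TZVP//B3LYP-D3(BJ)/def2-SVP in the gas phase, in free energy (harmonic, 1 M), between the reactant and the product, each at its lowest located minimum.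

Next comes the geometry. At the saddle point the six reacting atoms form a ring, and they lie roughly as in the chair form of cyclohexane. For the forming bond the optimised structures give a C3-C1 distance of 1.55 Å at the product end of the path and a C3-C1 distance of 2.11 Å at the transition state.

The forecast of 2.35 Å for C3-C1 turned out 0.24 Å too long.

On the breaking bond we read an S2-C9 distance of 1.86 Å at the reactant end of the path, and then an S2-C9 distance of 2.35 Å at the transition state.

The forecast of 2.48 Å for S2-C9 turned out 0.13 Å too long, which counts as a hit.

That leaves the look of the transition state. Bond orders are Wiberg bond orders in the IAO basis and charges are IAO charges, at B3LYP-D3(BJ)/def2-SVP. The two bonds in play stand as C3-C1 with a bond order of 0.43 at the transition state and S2-C9 with a bond order of 0.46. Around C7 we find C7-S2 with a bond order of 1.36 and C3-C7 with a bond order of 1.46. Around C5 we find C9-C5 with a bond order of 1.45 and C5-C1 with a bond order of 1.44. Sulfur carries a charge of 0.09 e on S2 at the reactant end of the path and a charge of -0.03 e on S2 at the transition state. Its partner C9 carries a charge of -0.31 e on C9 at the reactant end of the path and a charge of -0.25 e on C9 at the transition state.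

What about the whole path? Along the path the bonds change in one stage. C3-C1 has covered 44% of the way to its product bond order at the transition state, and S2-C9 has covered 52% of the way to its product bond order. On average the two forming and breaking bonds stand at 48% of their change in bond order, with a synchronicity of 0.92 at the transition state.

The blind forecast that the transition state would be central holds: the transition state is central.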